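How high is the barrier of the step `FC(F)(F)[C:4]([CH:1]=[CH2:7])=[CH2:9].Fc1ccc(C[CH:5]=[O:6])cc1>>Fc1ccc(C[C@H:5]2[CH2:9][C:4](C(F)(F)F)=[CH:1][CH2:7][O:6]2)cc1`, how long are its two forming bonds at the transition state, and what does that transition state look like?

The forecaster had the structures, the bonds that change, the level and the medium before it, and it saw no number of the calculation. The step drawn here, read from left to right, is a hetero-Diels-Alder reaction of a diene with a heterodienophile. Partner A is `[CH2:7]=[CH:1][C:4](=[CH2:9])C(F)(F)F`, which bears C1, C4, C7 and C9, and partner B is `[O:6]=[CH:5]Cc1ccc(F)cc1`, which bears C5 and O6. In the drawing the trifluoromethyl group stands on C4, C9 and C7 are the ends of the diene, and C5 and O6 are the carbon and oxygen of the aldehyde group. Two bonds form, C9-C5 and C7-O6, and these close a six-membered ring of C5, C9, C4, C1, C7 and O6. C4-C1 rises to a double bond, while C9-C4, C1-C7 and C5-O6 each drop to a single bond.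

The forecaster reasoned that the trifluoromethyl group would pull electron density out of the diene. It reasoned that partner A would then be a poor donor toward an electron-poor carbonyl group. The forecaster judged the two partners mismatched, and it expected a barrier above that of a simple all-carbon cycloaddition. The forecaster assumed that the missing catalyst and the lost translational and rotational freedom would push the barrier up further, but it was mistaken about the lost freedom, an entropic cost that raises a free-energy barrier and not the enthalpy barrier forecast here. The forecaster argued that the polarised carbonyl group would put the stronger interaction between C9 and the electrophilic carbon C5. It expected C9-C5 to be fairly advanced at the transition state. It expected the carbon-oxygen bond C7-O6 to be barely begun and considerably longer. The forecaster concluded that the average of an advanced bond and a lagging bond would make the transition state central.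

Now the computed path. The path has a single stage, and its saddle point has a single imaginary frequency of 556i cm-1. For the carbon-carbon bond, the optimised structure has a C9-C5 distance of 2.09 Å at the transition state. The forecast of 2.05 Å for C9-C5 proved 0.04 Å too short, which counts as a hit. The same structure shows a C7-O6 distance of 1.98 Å. The forecast of 2.50 Å for C7-O6 proved 0.52 Å too long. In the ring that results, the calculation has a C9-C5 distance of 1.53 Å at the product end of the path and a C7-O6 distance of 1.41 Å.

By bond order is meant the Wiberg bond order in the IAO basis, by charge the IAO charge, at B3LYP-D3(BJ)/def2-SVP. In these terms, the bond order of C9-C5 at the transition state, 0.44, is larger than that of C7-O6, 0.38. Along the diene skeleton the transition state has C4-C1 with a bond order of 1.39 at the transition state, C9-C4 with a bond order of 1.41 and C1-C7 with a bond order of 1.46. In the aldehyde group the calculation finds C5-O6 with a bond order of 1.45. On the question of progress, C9-C5 stands at 44% of its change in bond order, and C7-O6 stands at 39% of its change in bond order. On average the two forming bonds stand at 41% of their change in bond order, and the blind forecast that the transition state would be central holds: this is a central transition state.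

The partners also exchange charge: partner A has given up 0.16 e of charge at the transition state, and partner B has taken up 0.16 e of charge at the transition state. The path runs from -0.26 e on C7 at the reactant end of the path to -0.12 e on C7 at the transition state. It runs from 0.28 e on C5 at the reactant end of the path to 0.18 e on C5 at the transition state. Among the frontier orbitals, the gap from the HOMO of partner A to the LUMO of partner B at B3LYP-D3(BJ)/def2-SVP, 6.0 eV, is larger than the gap from the HOMO of partner B to the LUMO of partner A at B3LYP-D3(BJ)/def2-SVP, 5.2 eV.

What remains is the energy. The setting, unless another is named: enthalpy, B3LYP-D3(BJ)/def2-TZVP//B3LYP-D3(BJ)/def2-SVP, the gas phase, with a barrier measured from the separated molecules. The step ends with a reaction energy that comes to -20.7 kcal/mol between the separate, relaxed molecules of the two sides, in enthalpy at B3LYP-D3(BJ)/def2-TZVP//B3LYP-D3(BJ)/def2-SVP in the gas phase. The climb to the saddle point can be split into the cost of distortion and the gain of interaction. The 25.6 kcal/mol of electronic energy to distort partner A, the 14.0 kcal/mol of electronic energy to distort partner B and the electronic interaction energy of -22.9 kcal/mol between them add up to the barrier of 16.7 kcal/mol in electronic energy above the separated molecules at B3LYP-D3(BJ)/def2-SVP in the gas phase. The height asked for comes out as a 23.1 kcal/mol barrier above the separated molecules, in enthalpy at B3LYP-D3(BJ)/def2-TZVP//B3LYP-D3(BJ)/def2-SVP in the gas phase. The blind forecast of 27.0 kcal/mol for the barrier in enthalpy above the separated molecules at B3LYP-D3(BJ)/def2-TZVP//B3LYP-D3(BJ)/def2-SVP in the gas phase proved 3.9 kcal/mol too high. With the geometries unchanged, a better level, ωB97M-V/def2-TZVP, gives this step a reaction energy of -28.0 kcal/mol in enthalpy.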